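`C1O[C@H]2[C@H:2]3[O:7][C@@H]1[C@@H:1]23`

Let me list the bonds. C1-H2 forms. C2-H2 breaks. C2-C1 breaks. With C2-O7 rising to a double bond, that is the whole job as drawn: `C1O[C@H]2[C@H:2]3[O:7][C@@H]1[C@@H:1]23>>C1O[C@H]2[C-:2]=[O+:7][C@@H]1[CH2:1]2`.

I start from `C1O[C@H]2[C@H:2]3[O:7][C@@H]1[C@H:1]32`. C2 carries H2 and is bonded to O7 and to C1. C2 and C1 both sit in a three-membered carbon ring. When C2-C1 breaks, that small ring is gone. H2 leaves C2 and lands on C1, its neighbour. Then C2 has no hydrogen at all. In the drawing of `[C-:2]1=[O+:7][C@H]2CO[C@@H]1[CH2:1]2` it bears a negative formal charge, O7 a positive one, and C2-O7 rises to a double bond. C1 ends as a methylene carbon.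

At the saddle point, three of the four named atoms form a ring. O7 is the labelled atom left over. I commit to that picture and move on.

Now the energy. I need a convention before any number: barriers are counted from the minimum at the reactant end of the path; unless something else is named they are given in electronic energy, in the gas phase, at B3LYP-D3(BJ)/def2-SVP. The saddle point and the minima on both sides were optimised at B3LYP-D3(BJ)/def2-SVP. Every other level is a single point on those structures.

What is open? How much of the barrier is the dispersion term? What does each of the other levels do to the barrier? How high is the barrier at each of them?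

I take the dispersion term to begin with. Here, at B3LYP-D3(BJ)/def2-SVP, in electronic energy, the D3(BJ) dispersion term moves the barrier, counted from the minimum at the reactant end of the path, by 0.2 kcal/mol, which counts as about the same.

Next level in line. In the calculation, set against B3LYP-D3(BJ)/def2-SVP, M06-2X/def2-TZVP//B3LYP-D3(BJ)/def2-SVP moves the barrier, counted from the minimum at the reactant end of the path, by 0.3 kcal/mol, which counts as about the same, both in electronic energy in the gas phase.

One level remains. For it, set against B3LYP-D3(BJ)/def2-SVP, ωB97M-V/def2-TZVP//B3LYP-D3(BJ)/def2-SVP lowers the barrier, counted from the minimum at the reactant end of the path, by 1.8 kcal/mol, both in electronic energy in the gas phase.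

Those are the shifts. Now the barriers themselves, same order of levels. With the saddle point and the minima on both sides kept as optimised at B3LYP-D3(BJ)/def2-SVP, the barrier in electronic energy above the minimum at the reactant end of the path in the gas phase comes to 60.0 kcal/mol at B3LYP-D3(BJ)/def2-SVP, 60.2 kcal/mol at B3LYP/def2-SVP, 60.3 kcal/mol at M06-2X/def2-TZVP and 58.2 kcal/mol at ωB97M-V/def2-TZVP.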